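In the sulfine `CC(C)/[CH:5]=[S+:3]/[O-:6]`, C5 carries an isopropyl group and a hydrogen and is joined to S3, and S3 carries O6; the drawing puts a formal plus charge on S3 and a formal minus charge on O6. In the alkyne `CC[C:8]#[CH:9]`, C8 carries an ethyl group, C9 carries a hydrogen, and a triple bond joins these two carbons. The ends of the chain C5, S3, O6 can meet the two alkyne carbons in two ways, and each way closes a five-membered ring of C5, S3, O6, C8 and C9. One way is the path named substituted carbon at oxygen, `CC(C)/[CH:5]=[S+:3]/[O-:6].CC[C:8]#[CH:9]>>CC[C:8]1=[CH:9][C@@H:5](C(C)C)[S:3][O:6]1`: its new bonds are C5-C9 and O6-C8. The other way is the path named substituted carbon at carbon, `CC(C)/[CH:5]=[S+:3]/[O-:6].CC[C:8]#[CH:9]>>CC[C:8]1=[CH:9][O:6][S:3][C@H:5]1C(C)C`: its new bonds are C5-C8 and O6-C9. On both paths the triple bond between C8 and C9 drops to a double bond, and C5-S3 drops to a single bond.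

The forecaster reasoned that the ethyl group would donate electron density and push the largest coefficient of the alkyne's filled orbital toward C9. The forecaster judged that C5 would be the electrophilic end of the sulfine because it carries the double bond to a positively charged sulfur. The negatively charged O6 should be the nucleophilic end. The best orbital match should then pair C5 with C9 and O6 with C8. The forecaster reasoned that the isopropyl group on C5 would have to approach the ethyl group on C8 on the substituted carbon at carbon path. On the other path the isopropyl group should face only the hydrogen on C9, and the ethyl group should sit next to the small oxygen terminus. The forecaster argued that the orbital preference and the preference of the groups would reinforce each other. The forecaster expected that the substituted carbon at oxygen path would have the lower barrier, and the forecaster guessed a size for the gap between the two.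

The level is ωB97M-V/def2-TZVP//B3LYP-D3(BJ)/def2-SVP in the gas phase and the energies are given in electronic energy, unless something else is named; a barrier is counted from the separated molecules. For the barriers, the blind forecast that the substituted carbon at oxygen path would have the lower barrier holds: the barrier in electronic energy above the separated molecules at ωB97M-V/def2-TZVP//B3LYP-D3(BJ)/def2-SVP in the gas phase on the substituted carbon at oxygen path, 20.4 kcal/mol, is lower than that on the substituted carbon at carbon path, 23.5 kcal/mol. The blind forecast of 2.5 kcal/mol for the gap by which the substituted carbon at oxygen path would lie below the other, both barriers taken in electronic energy above the separated molecules at ωB97M-V/def2-TZVP//B3LYP-D3(BJ)/def2-SVP in the gas phase, came out 0.6 kcal/mol too small, which counts as a hit.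

The two saddle points can now be followed one at a time. On either path the reacting atoms form a ring of five atoms at the saddle point. The bond orders are of Wiberg's kind, in the IAO basis, at B3LYP-D3(BJ)/def2-SVP. One saddle point has C5-C9 at 2.15 Å and O6-C8 at 2.29 Å at the transition state of the substituted carbon at oxygen path. Here C5-C9 has made 37% of its change in bond order, and O6-C8 has made 23% of its change in bond order. The other saddle point has C5-C8 at 2.26 Å and O6-C9 at 2.11 Å at the transition state of the substituted carbon at carbon path. There C5-C8 has made 33% of its change in bond order, and O6-C9 has made 28% of its change in bond order. The transition state is early in both paths.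

Between the two saddle points, the barrier in electronic energy above the separated molecules at ωB97M-V/def2-TZVP//B3LYP-D3(BJ)/def2-SVP in the gas phase of the substituted carbon at oxygen path lies 3.1 kcal/mol below that of the substituted carbon at carbon path. The substituted carbon at oxygen path is favoured over the substituted carbon at carbon path, of the paths computed.

Beyond the saddle points lie the two ring products. For these rings, the reaction energy in electronic energy between the separate, relaxed molecules of the two sides at ωB97M-V/def2-TZVP//B3LYP-D3(BJ)/def2-SVP in the gas phase on the substituted carbon at oxygen path, -54.7 kcal/mol, is lower than that on the substituted carbon at carbon path, -51.4 kcal/mol. A second pair of barriers completes the comparison. The barrier in electronic energy above the separated molecules at B3LYP-D3(BJ)/def2-SVP in the gas phase on the substituted carbon at carbon path, 12.8 kcal/mol, is higher than that on the substituted carbon at oxygen path, 10.2 kcal/mol.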